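How high is the barrier of this step, and how far does that figure depend on the kind of calculation behind it?

Let us read the groups off the drawing first: `COC(=O)[CH-:5][S@@+:1](C)[CH2:6][C:8](N(C)C)=[CH2:4]>>COC(=O)[C@H:5]([CH2:4][C:8](N(C)C)=[CH2:6])[S:1]C`.

The step drawn here, read from left to right, is a [2,3]-sigmatropic rearrangement of an allylic sulfonium or ammonium ylide.

In the reactant, C5 carries the negative charge, one hydrogen and a methyl ester group, and it is bonded to S1. S1 carries the positive charge and a methyl group, and it is also bonded to the methylene carbon C6. C6 is attached to C8, which bears a dimethylamino group and is double-bonded to the methylene end C4. The atoms C5, S1, C6, C8 and C4 make up an open chain.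

The new bond C4-C5 forms between the two ends of that chain, and C6-S1 breaks. C8-C6 rises to a double bond, and C4-C8 drops to a single bond. The product carries no formal charges: C5 is now a stereocentre bearing hydrogen, the ester group, the methylthio group and C4, and C6 is the methylene end of the new double bond.

On geometries from B3LYP-D3(BJ)/def2-SVP throughout: electronic energies in the gas phase, with barriers from the reactant at its lowest located minimum.

This step's barrier is 19.8 kcal/mol at M06-2X/def2-TZVP and 21.5 kcal/mol at ωB97M-V/def2-TZVP: it moves by +1.7 kcal/mol.

The moves of 67 steps computed alike in its class have the median +0.9 kcal/mol; eight of ten are found in the span from +0.5 kcal/mol to +1.5 kcal/mol: this step lies over the upper end of that span.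

The class's median added to the barrier at M06-2X/def2-TZVP estimates the barrier at ωB97M-V/def2-TZVP for a next step computed alike, 0.6 kcal/mol being the allowance: for eight of ten or more of the counted steps the allowance was enough.

Left as it stands, this step's 19.8 kcal/mol at M06-2X/def2-TZVP lies 1.7 kcal/mol from its barrier at ωB97M-V/def2-TZVP; the sum comes to 20.7 kcal/mol with the median, 0.8 kcal/mol away: outside the allowance.

This step belongs to the 67 steps counted.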